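In `Fc1ccc([N:8]=[N+:3]=[N-:6])cc1.c1cc([C:7]#[CH:9])co1>>Fc1ccc(-[n:8]2[n:3][n:6][cH:9][c:7]2-c2ccoc2)cc1` two bonds have to be made, N8-C7 and N6-C9, and none has to be broken outright. As drawn, from left to right, this step is a 1,3-dipolar cycloaddition of an azide to an alkyne. The labels are best read atom by atom. In the azide `[N-:6]=[N+:3]=[N:8]c1ccc(F)cc1` the chain of three nitrogens runs N8, N3, N6: N8 is the atom bonded to the benzene ring, which carries fluorine para to N8, N3 bears the formal positive charge and N6, at the open end of the chain, the formal negative one. In the alkyne `[CH:9]#[C:7]c1ccoc1` C7 is bonded to the furan ring and C9 carries the terminal hydrogen. N8 is to bond to C7 and N6 to C9, so the three nitrogens and the two alkyne carbons close a five-membered ring in `Fc1ccc(-[n:8]2[n:3][n:6][cH:9][c:7]2-c2ccoc2)cc1`, with the benzene ring on N8 and the furan ring on the neighbouring C7. The links N8-N3, N3-N6 and C7-C9 stand in the drawing on both sides, and in the product they are ring bonds; the formal charges on N3 and N6 are gone there. The furan ring and the fluorinated benzene ring take no part in the bond changes as drawn.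

Two conventions come in with the numbers. For the energies, unless the sentence names something else, read every energy as electronic energy at B3LYP-D3(BJ)/def2-SVP in the gas phase and every barrier as measured from the complex of the two partners. For the bonds, the charges are IAO charges and the bond orders are of Wiberg's kind, in the IAO basis.

On the climb, the pairs to look at are N8 with C7 and N6 with C9: once 26% of the stretch of the path in which the bonds change lies behind, the electronic energy at B3LYP-D3(BJ)/def2-SVP in the gas phase has come to 21.4 kcal/mol above the complex of the two partners; N8-C7 measures 2.33 Å (bond order 0.20), N6-C9 measures 2.08 Å (0.34). Where does the transition state lie? 27% of the stretch of the path in which the bonds change lies before the transition state. The two forming bonds have made 22% of their change in bond order at the transition state, on average: by that measure (under 40% early, over 60% late) it is early; where it lies on the way, in per cent of the stretch, is another measure. How high is the barrier? The calculation gives a 21.4 kcal/mol barrier at B3LYP-D3(BJ)/def2-SVP in the gas phase, in electronic energy, above the complex of the two partners. Beside it stands a 26.0 kcal/mol barrier at ωB97M-V/def2-TZVP//B3LYP-D3(BJ)/def2-SVP in the gas phase, in electronic energy, above the complex of the two partners. The path runs in one stage.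

Then N8-C7 and N6-C9 come up once again, on the other side of the saddle point: once 99% of the stretch of the path in which the bonds change lies behind, the electronic energy at B3LYP-D3(BJ)/def2-SVP in the gas phase has come to 46.1 kcal/mol below the complex of the two partners; N8-C7 measures 1.47 Å (bond order 1.13), N6-C9 measures 1.37 Å (1.30). From the point at 99% of that stretch the energy has 15.7 kcal/mol yet to fall to the minimum at the product end of the path. The step comes out with a reaction energy of -61.8 kcal/mol at B3LYP-D3(BJ)/def2-SVP in the gas phase, in electronic energy, between the minima at the two ends of the path.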